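The forecaster saw the drawn structures, the list of bonds that change, the method and the medium. It saw no energy, no length and no bond order from the calculation.

What do the structures show? The reactant `C[C:1]1=[NH+][C-:8](N)[N:5](C)[CH2:4]1` is a ring of five atoms. C8 bears a formal negative charge and an amino group, and it is bonded to N5, which carries a methyl group. C1 bears a methyl group and is doubly bonded to a protonated ring nitrogen with a formal positive charge. C4 is a methylene group between C1 and N5. In the product `C[C:1](N/[C:8](N)=[N:5]/C)=[CH2:4]` the ring is open and no formal charge is left. C4-N5 breaks. The double bond between C1 and the protonated ring nitrogen drops to a single bond, C8-N5 rises to a double bond, and C1-C4 rises to a double bond, which leaves C4 as a terminal methylene end.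

Where along the path would the transition state lie? The forecaster reasoned that the step cancels two separated charges and gives a neutral, conjugated chain. It expected a strong release of energy from that in the gas phase. The forecaster inferred that the saddle point should then come early.

How long would the breaking bond be there? The forecaster thought that the lone pair on C8 already pushes toward N5. It reasoned that the ring is small, so that the bond would need only some stretching beyond its normal length. Beyond that point the electron flow was expected to carry itself.

How high would the climb be? The forecaster expected a barrier that goes with such an early, strongly driven opening.

Now the geometry of the calculation. The breaking bond starts with C4-N5 measuring 1.47 Å at the reactant end of the path, and the saddle point shows C4-N5 measuring 1.71 Å at the transition state.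

How far have the bonds changed at that point? For what comes next, by bond order is meant the Wiberg bond order in the IAO basis, by charge the IAO charge, at B3LYP-D3(BJ)/def2-SVP. The calculation gives a C4-N5 bond order of 0.66 at the transition state, and C4-N5 has covered 35% of the way to its product bond order. The two neighbouring bonds show a C8-N5 bond order of 1.38 and a C1-C4 bond order of 1.26.

What do the charges at the two ends of the breaking bond do? The calculation gives N5 with a charge of -0.19 e at the reactant end of the path and C4 with a charge of -0.12 e. At the saddle point it gives N5 with a charge of -0.24 e at the transition state and C4 with a charge of -0.13 e.

Then the energies. As a convention, energies are given in electronic energy at M06-2X/def2-TZVP//B3LYP-D3(BJ)/def2-SVP in the gas phase, unless something else is named, and a barrier is counted from the minimum at the reactant end of the path. The calculation gives a reaction energy of -45.3 kcal/mol in electronic energy between the minima at the two ends of the path at M06-2X/def2-TZVP//B3LYP-D3(BJ)/def2-SVP in the gas phase. For the climb, the same saddle point gives a barrier in electronic energy above the minimum at the reactant end of the path in the gas phase of 7.4 kcal/mol at B3LYP-D3(BJ)/def2-SVP, 3.3 kcal/mol at ωB97M-V/def2-TZVP and 4.7 kcal/mol at M06-2X/def2-TZVP.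

There remain the three items of the forecast. On the place of the transition state: the blind forecast that the transition state would be early holds: this is an early transition state. On the length of the breaking bond: the blind forecast of 2.05 Å for C4-N5 at the transition state came out 0.34 Å too long. On the height of the climb: the blind forecast of 14.0 kcal/mol for the barrier in electronic energy above the minimum at the reactant end of the path at M06-2X/def2-TZVP//B3LYP-D3(BJ)/def2-SVP in the gas phase came out 9.3 kcal/mol too high.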